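The groups on the reacting atoms are what I read off `CC(C)(C)[C@@H:9]1[CH:6]=[CH:2][CH2:7][S@@:1](=O)[O:3]1>>CC(C)(C)/[CH:9]=[CH:6]\[CH:2]=[CH2:7].O=[S:1]=[O:3]` to begin with: C9 carries a tert-butyl group and one hydrogen, and C7 is a methylene between C2 and S1.

As drawn, from left to right, this step is a retro-hetero-Diels-Alder loss of sulfur dioxide from a sultine to a diene.

The sultine is a six-membered ring made of S1, O3, C9, C6, C2 and C7. S1 carries one further oxygen, doubly bonded and outside the ring, and O3 is the ring oxygen that links S1 to C9. C6 and C2 each hold one hydrogen and share the one carbon-carbon double bond of the ring. C9 and S1 are both stereocentres as drawn.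

Two bonds break: C7-S1 and C9-O3. The C2-C6 double bond drops to a single bond. C7-C2 and C6-C9 each rise to a double bond. O3-S1 rises to a double bond as well. The new open-chain diene ends in a methylene at C7 and has the tert-butyl group on C9 cis to C2 across the C6-C9 bond. S1 now bears two doubly bonded oxygens in sulfur dioxide.

Measured from the reactant at its lowest located minimum, the two barriers share one level, B3LYP-D3(BJ)/def2-SVP in the gas phase, which also gave geometries and harmonic frequencies; in this class one molecule passes through the saddle point. Zero-point energy is what a molecule's vibrations keep at absolute zero; a barrier takes in its change from starting point to saddle point. This step has an electronic barrier of 28.4 kcal/mol; with zero-point energy it stands at 26.8 kcal/mol: a correction of -1.6 kcal/mol. Among 324 steps of this class the correction runs from -1.9 kcal/mol to -1.5 kcal/mol in four cases of five, with -1.7 kcal/mol as its median; the step told here lies inside that range. A margin of 0.2 kcal/mol around the electronic barrier less 1.7 kcal/mol took in at least four in five of these steps: keep it for a further step. Applied here the rule yields 26.7 kcal/mol, the calculation 26.8 kcal/mol; that leaves 0.1 kcal/mol, which is inside the margin.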